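What is the barrier of this step in two kinds of calculation, and what can I carry from it to a next step of its class?

Let us start with the groups at the reacting atoms, as the drawing has them: `C[C:9](C)=[N+:7]=[N-:5].CO[C:1](C)=[CH2:8]>>CO[C@:1]1(C)[C:9](C)(C)[N:7]=[N:5][CH2:8]1`. The step drawn here, read from left to right, is a 1,3-dipolar cycloaddition of a diazo compound to an alkene.

Take each molecule in turn, and keep the labels beside you as we go. The diazo compound is `C[C:9](C)=[N+:7]=[N-:5]`. Its carbon, C9, bears two methyl groups and no hydrogen. C9 is joined by a double bond to N7, which carries the formal positive charge. N7 is joined by a double bond to the end nitrogen N5, which carries the formal negative charge and bears no other group. That makes a chain of three atoms with a reacting atom at each end, C9 and N5.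

The alkene is `[CH2:8]=[C:1](C)OC`. Its double bond joins C1 to C8. C1 bears a methoxy group, attached through oxygen, and a methyl group. C8 is a methylene end with two hydrogens.

Now pair the atoms. C9 meets C1, and N5 meets C8: the carbon of the diazo compound goes to the substituted end of the alkene, and the end nitrogen goes to the methylene end. C9-C1 forms and N5-C8 forms, two new bonds. C9-N7 drops to a single bond, and C1-C8 drops to a single bond. N7-N5 is drawn as a double bond on both sides of the arrow.

The product, `CO[C@@:1]1(C)[CH2:8][N:5]=[N:7][C:9]1(C)C`, has a new five-membered ring with no formal charges, and C1 is now a drawn stereocentre.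

The geometries come from B3LYP-D3(BJ)/def2-SVP; the barriers, electronic energies in the gas phase, count from the separated molecules. At B3LYP-D3(BJ)/def2-SVP this step's barrier is 16.7 kcal/mol, at B3LYP-D3(BJ)/def2-TZVP 19.9 kcal/mol: a move by +3.2 kcal/mol. Of its class 633 steps are computed alike: for them that move has a median of +2.9 kcal/mol, and eight of ten lie between +2.1 kcal/mol and +4.3 kcal/mol: this step lies inside that span. A next step of this class computed alike: its barrier at B3LYP-D3(BJ)/def2-SVP plus the class's median, give or take 1.4 kcal/mol, is what to expect at B3LYP-D3(BJ)/def2-TZVP: it held in eight of ten or more of these steps. On this step itself 16.7 kcal/mol with the median added gives 19.6 kcal/mol, 0.3 kcal/mol from the 19.9 kcal/mol at B3LYP-D3(BJ)/def2-TZVP: within that allowance.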